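Two bonds have to be made and two have to be broken in `C=[CH2:7].C=[C:6](C)[N:3](C)C>>C=[CH:7][N:3](C)C.C=[CH:6]C`. N3-C7 forms and C6-H7 forms; C7-H7 breaks and N3-C6 breaks. Read off the drawing, the dimethylamino group on C6 of `C=[C:6](C)[N:3](C)C` trades places with H7 on C7 of `C=[CH2:7]`. C6 carries a methyl group and a methylene end as well as N3, and it keeps both. N3 keeps its two methyl groups, and both carbon-carbon double bonds stay in place as drawn. The two products are `C=[CH:7][N:3](C)C`, with N3 on C7, and `C=[CH:6]C`, with the former H7 on C6. The reacting atoms C6, N3, C7 and H7 form a ring of four atoms at the transition state, in which N3 and H7 each link C6 to C7. What is open is the course of these four changes along the path.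

What follows is electronic energy at B3LYP-D3(BJ)/def2-SVP in the gas phase wherever nothing else is named, with each barrier counted from the complex of the two partners. Bond orders are Wiberg bond orders in the IAO basis.

Four bond lengths describe the ring at each point of the path; take N3, C7 and H7 as the atoms to watch. 25% into the stretch of the path in which the bonds change, the electronic energy at B3LYP-D3(BJ)/def2-SVP in the gas phase stands at 59.6 kcal/mol above the complex of the two partners; C6-H7 is 2.21 Å long (bond order 0.01), N3-C7 is 1.71 Å long (0.54), C7-H7 is 1.13 Å long (0.90), N3-C6 is 1.47 Å long (0.97).

Now the summit of the path. Where does the transition state lie? The transition state comes at 50% of the stretch of the path in which the bonds change. And by the measure of bond order, where does it stand on the way from reactants to products? The four forming and breaking bonds have made 50% of their change in bond order at the transition state, on average: by that measure (under 40% early, over 60% late) it is central; where it lies on the way, in per cent of the stretch, is another measure.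

How high is the summit of this ring of four atoms? The calculation gives an 88.2 kcal/mol barrier in electronic energy above the complex of the two partners at B3LYP-D3(BJ)/def2-SVP in the gas phase, and the same structure at a second level carries a 92.7 kcal/mol barrier in electronic energy above the complex of the two partners at ωB97M-V/def2-TZVP//B3LYP-D3(BJ)/def2-SVP in the gas phase.

Which of the two bonds at N3 has gone further at the transition state, the new N3-C7 or the old N3-C6? At the transition state, N3-C7 is further along than N3-C6. And which of the two bonds at H7, C7-H7 or C6-H7? C7-H7 is further along than C6-H7 at the transition state.

Do the four bonds change together or one after the other? Along the path N3-C7 changes before C7-H7, and along the path N3-C6 lags behind C7-H7. Their midpoints mark the spacing: N3-C7 reaches half of its change at 27% of the stretch of the path in which the bonds change, C7-H7 reaches half of its change at 47% of that stretch, and N3-C6 reaches half of its change at 70% of that stretch. The path has a single stage.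

Turn again to N3, whose bond to C6 is the one to watch at the next point. 99% into the stretch of the path in which the bonds change, the electronic energy at B3LYP-D3(BJ)/def2-SVP in the gas phase stands at 23.9 kcal/mol above the complex of the two partners; C6-H7 is 1.10 Å long (bond order 0.93), N3-C7 is 1.40 Å long (1.07), C7-H7 is 2.39 Å long (0.00), N3-C6 is 2.15 Å long (0.14).

The point at 99% of that stretch is not the path's end: its energy stands 26.9 kcal/mol above the minimum at the product end of the path. The calculation arrives at a reaction energy of -3.0 kcal/mol in electronic energy between the minima at the two ends of the path at B3LYP-D3(BJ)/def2-SVP in the gas phase.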